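Start with what sits on the reacting atoms. The azide `[N-:6]=[N+:5]=[N:7]c1ccc(C(F)(F)F)cc1` carries its aryl ring on N7, with a trifluoromethyl group at the opposite end of that ring, and N6 is the free terminal nitrogen. The alkene `[CH2:2]=[CH:8]C1CC1` has a cyclopropyl group on C8 and an unsubstituted methylene end at C2. In the product `FC(F)(F)c1ccc([N:7]2[N:5]=[N:6][CH2:2][C@@H:8]2C2CC2)cc1` the N7-C8 bond forms and the N6-C2 bond forms, so the cyclopropyl group ends up next to the aryl-bearing nitrogen. At the saddle point the reacting atoms form a ring of five atoms.

From the structures alone, a forecaster expected a demanding climb. The forecaster reasoned that the azide must bend out of linearity and that the alkene gives up its pi bond while the new bonds are still long. It reasoned that the trifluoromethyl group would help only mildly through the ring, and that the cyclopropyl group should give a small assist as a mild donor. For the reaction energy, the forecaster argued that two pi bonds would be traded for two sigma bonds in a relaxed ring that keeps a nitrogen-nitrogen double bond. It thought that the release of energy should be clear, though short of what strained alkenes or alkynes would give.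

A word on conventions before any energy: what follows is electronic energy at ωB97M-V/def2-TZVP on geometries from B3LYP-D3(BJ)/def2-SVP in the gas phase wherever nothing else is named, with each barrier counted from the separated molecules. For this saddle point the calculation gives a barrier in electronic energy above the separated molecules at ωB97M-V/def2-TZVP//B3LYP-D3(BJ)/def2-SVP in the gas phase that comes to 16.9 kcal/mol. On the height of the climb, the blind forecast of 18.0 kcal/mol for the barrier in electronic energy above the separated molecules at ωB97M-V/def2-TZVP//B3LYP-D3(BJ)/def2-SVP in the gas phase lies 1.1 kcal/mol over the calculated value and counts as a hit. The product side comes out with a reaction energy of -32.4 kcal/mol in electronic energy between the separate, relaxed molecules of the two sides at ωB97M-V/def2-TZVP//B3LYP-D3(BJ)/def2-SVP in the gas phase. The blind forecast of -22.0 kcal/mol for the reaction energy in electronic energy between the separate, relaxed molecules of the two sides at ωB97M-V/def2-TZVP//B3LYP-D3(BJ)/def2-SVP in the gas phase lies 10.4 kcal/mol over the calculated value.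

That is only one way of quoting the barrier. Moving through the kinds of energy, going from electronic energy to electronic energy with zero-point energy at B3LYP-D3(BJ)/def2-SVP in the gas phase raises the barrier, counted from the separated molecules, by 1.1 kcal/mol. Next, going from electronic energy to enthalpy at B3LYP-D3(BJ)/def2-SVP in the gas phase moves the barrier, counted from the separated molecules, by 0.6 kcal/mol, which counts as about the same. The free energy of activation is the free energy of the transition state minus the free energy of the starting point of the count. With harmonic frequencies throughout, the computed value is a barrier in free energy (harmonic, 1 atm) above the separated molecules at ωB97M-V/def2-TZVP//B3LYP-D3(BJ)/def2-SVP in the gas phase that comes to 30.7 kcal/mol. Treating the low modes separately and changing the standard state leads to a barrier in free energy (low modes after Grimme, 1 M) above the separated molecules at ωB97M-V/def2-TZVP//B3LYP-D3(BJ)/def2-SVP in the gas phase that comes to 30.0 kcal/mol.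

The other choice is where the count starts. The two partners can first settle into a complex, and from there the same saddle point shows a barrier in electronic energy above the complex of the two partners at ωB97M-V/def2-TZVP//B3LYP-D3(BJ)/def2-SVP in the gas phase that comes to 22.8 kcal/mol. In free energy from that same zero the result is a barrier in free energy (low modes after Grimme, 1 M) above the complex of the two partners at ωB97M-V/def2-TZVP//B3LYP-D3(BJ)/def2-SVP in the gas phase that comes to 24.7 kcal/mol.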